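The bonds to be made and broken carry labels on their non-hydrogen atoms in the reaction `[H]/[N:2]=[C:1](\N)C[CH:4]([NH2:6])[CH3:7]>>[H]/[N:6]=[CH:4]/C[C:1](N)([NH2:2])[CH3:7]`. This step is classed by the bonds that change in it: a carbon-carbon bond forms, a hydrogen-nitrogen bond forms, a carbon-carbon bond breaks, a hydrogen-nitrogen bond breaks, a carbon-nitrogen single bond becomes a double bond and a carbon-nitrogen double bond becomes a single bond; the other members are steps that start from one molecule, taken from two public data sets and computed anew, that share this pattern. The sorting looks at the changing bonds and at which of them share an atom, at nothing beyond in the molecule; the members hold up to 10 non-hydrogen atoms. The reactant is an open chain of four carbon atoms. C1 is the carbon of an amidine: it carries N2 by a double bond, an unlabelled amino group by a single bond, and a methylene group that links it to C4. N2 bears one hydrogen. C4 bears one hydrogen, the methyl group C7 and the amino nitrogen N6, whose two hydrogens include H6. Two bonds form, C1-C7 and N2-H6, and two break, C7-C4 and N6-H6. C4-N6 rises to a double bond and C1-N2 drops to a single bond. At the saddle point the reacting atoms C1, N2, H6, N6, C4 and C7 form a ring of six atoms. New in the product are an imine at the other end of the chain, where C4 bears one hydrogen and N6 bears one hydrogen, and a C1 that carries four single bonds, among them those to the methyl group C7 and to N2, now an amino group holding the former H6. The two barriers told here count from the minimum at the reactant end of the path; in this class one molecule passes through the saddle point; all at B3LYP-D3(BJ)/def2-SVP, geometries and harmonic frequencies too, as an ideal gas at 298.15 K and 1 atm. To the electronic barrier are added the changes in zero-point energy and thermal enthalpy and the entropy term, which is minus the temperature times the change in entropy. The electronic barrier of this step, 69.1 kcal/mol, becomes 66.6 kcal/mol in free energy: the correction amounts to -2.5 kcal/mol. In the 39 steps counted for this class the median correction is -3.1 kcal/mol, four in five from -4.5 kcal/mol to -2.0 kcal/mol; this step's correction lies inside that range. Taking 3.1 kcal/mol off the electronic barrier of each of these steps gave the one in free energy to within 1.4 kcal/mol in at least four cases in five: the margin to keep. Tried on this step: 69.1 kcal/mol with 3.1 kcal/mol taken off comes to 66.0 kcal/mol; the calculation gives 66.6 kcal/mol: 0.6 kcal/mol off, inside the margin.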